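The bonds to make and break can be read straight off `COc1ccccc1[C:6]1([C:1](=O)[N:3]=[N+:4]=[N-:8])CC1>>COc1ccccc1[C:6]1([N:3]=[C:1]=O)CC1.[N:4]#[N:8]`: C6-N3 forms, C6-C1 breaks and N3-N4 breaks. That makes one new bond and two lost ones. Two other bonds change order: C1-N3 rises to a double bond, and N4-N8 ends as the triple bond of the nitrogen molecule. This is a Curtius rearrangement, in which the acyl azide `COc1ccccc1C1(C(=O)N=[N+]=[N-])CC1` goes to the isocyanate `COc1ccccc1C1(N=C=O)CC1` and gives off nitrogen.

Start with the neighbours of the carbonyl carbon. C1 holds three of them: the carbonyl oxygen, N3 of the azide chain and the quaternary carbon C6. C6 is a member of a three-membered ring and also carries an ortho-methoxyphenyl group, so all four of its neighbours are carbons. The azide chain runs N3, N4, N8, with the formal positive charge on N4 and the formal negative charge on N8.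

C6 is the atom that travels: it leaves C1 and lands on N3, and the ring and the aryl group go with it. No bond inside the three-membered ring changes, and the methoxy group takes no part. At the far end of the chain, N4 and N8 depart as the nitrogen molecule. N3 loses N4 as a partner and takes up C6 in its place. The oxygen stays on C1, which ends with two neighbours, N3 and that oxygen. In the isocyanate, N3 stands between C6 and C1.

All of this passes through one saddle point, and the height of that saddle point is the next thing to ask about.

Each number in a solvent rests on single points at the gas-phase geometries, in electronic energy at B3LYP-D3(BJ)/def2-SVP, and is set against the gas phase; the barrier is counted from the minimum at the reactant end of the path; up to 0.5 kcal/mol counts as about the same. The calculation gives a barrier of 38.7 kcal/mol in the gas phase. In acetonitrile the conductor-like model lowers the barrier by 1.5 kcal/mol and SMD lowers it by 0.7 kcal/mol. In toluene the conductor-like model lowers the barrier by 0.8 kcal/mol and SMD lowers it by 0.2 kcal/mol: the second counts as about the same as in the gas phase. Acetonitrile leaves the barrier 0.7 kcal/mol below where toluene leaves it, both in the conductor-like model. Charges are IAO charges. The labelled atoms are the carbonyl carbon C1, the ring carbon C6 and the azide nitrogens N3, N4 and N8; at them C6-N3 forms, C6-C1 and N3-N4 break, C1-N3 rises to a double bond and N4-N8 becomes a triple bond. Signs aside, the labelled atoms bear 0.43 e less charge at the transition state than at the reactant end of the path. Of every 100 steps computed alike whose labelled atoms bear over 0.10 e less charge, signs aside, at the transition state, acetonitrile in the conductor-like model lowers the barrier in 31, leaves it about the same in 35 and raises it in 34: this step is one of the 31 with the lower barrier; in SMD acetonitrile lowers this step's barrier. With the geometries unchanged, a better level, ωB97M-V/def2-TZVP, gives this step a gas-phase barrier of 31.3 kcal/mol.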